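A one-carbon hop: that is what the forecaster thought on seeing the two structures. I start where it started, with `N/[C:6](=N\O)[CH2:9][C-:7]=[NH2+:4]` going to `N/[C:6](=N\O)[C:7]([NH2:4])=[CH2:9]`.

I read the drawing. C7 carries the formal negative charge and is double-bonded to N4, which carries the formal positive charge. C9 is the methylene carbon next to C7. C6 is the carbon with an amino group and the oxime nitrogen on it. C6-C9 breaks. C6-C7 forms. In the product C7 bears C6 and the amino nitrogen N4, and C9 is a terminal methylene carbon. C6, C7 and C9 are the reacting atoms. Good, that much is fixed.

Now the forecaster's line of thought. The forecaster pictured C7 as a carbene-like centre with a donating amino group on it. It reasoned that this amino group should steady C7 and should make the shift cost something. It thought that C6 would migrate well, since an unsaturated carbon could share electron density with the bridging array. The forecaster concluded that these two effects would pull against each other, and that the barrier should come out between the extremes. On geometry, the forecaster argued that the bridge would force both partial bonds to be alike in length. It expected C6-C9 to be stretched past a normal single bond, and it expected C6-C7 to be the longer of the two. The forecaster judged that the transition state would be central.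

I turn to the calculation. Shape of the saddle point comes up now: the reacting atoms form a ring of three atoms. The optimised structure has a single imaginary frequency of 488i cm-1. That is a proper saddle point, and I move on.

The forming bond is my next stop. At the saddle point I find C6-C7 at 1.63 Å at the transition state. For that distance, the forecast of 1.95 Å for C6-C7 came out 0.32 Å too long.

Then the breaking bond. It begins as C6-C9 at 1.51 Å at the reactant end of the path. The saddle point shows C6-C9 at 1.72 Å at the transition state. The forecast of 1.80 Å for C6-C9 came out 0.08 Å too long, which counts as a hit.

How do the two compare? C6-C7 at the transition state, 1.63 Å, is shorter than C6-C9, 1.72 Å. The forecaster's guess that C6-C7 would be the longer bond does not hold.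

Lengths are one thing, bond orders another. I need a convention: the bond orders are of Wiberg's kind, in the IAO basis and the charges are IAO charges, at B3LYP-D3(BJ)/def2-SVP. With that settled, C6-C7 has covered 68% of the way to its product bond order at the transition state. On the other side of the ring, C6-C9 has covered 40% of the way to its product bond order. As for the pair, the two forming and breaking bonds have made 54% of their change in bond order on average. Concerning the place of the saddle point on the path, the blind forecast that the transition state would be central holds: the saddle point is central.

The two flanking bonds are in the count as well. The computed structure has C7-N4 with a bond order of 1.29 at the transition state and C7-C9 with a bond order of 1.29.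

What does the motion look like? In the vibration that carries the system over the top, C6-C9 makes up 62% of the stretching of the two forming and breaking bonds in the imaginary mode. I also note that the path has a single stage.

Only the energy is left. I fix the convention before I quote anything: barriers are counted from the minimum at the reactant end of the path; unless something else is named they are given in electronic energy, in the gas phase, at ωB97M-V/def2-TZVP//B3LYP-D3(BJ)/def2-SVP. Across the whole step the calculation gives a reaction energy of -31.9 kcal/mol in electronic energy between the minima at the two ends of the path at ωB97M-V/def2-TZVP//B3LYP-D3(BJ)/def2-SVP in the gas phase. The climb to the three-membered ring comes out as a 37.8 kcal/mol barrier in electronic energy above the minimum at the reactant end of the path at ωB97M-V/def2-TZVP//B3LYP-D3(BJ)/def2-SVP in the gas phase. On that height, the blind forecast of 14.0 kcal/mol for the barrier in electronic energy above the minimum at the reactant end of the path at ωB97M-V/def2-TZVP//B3LYP-D3(BJ)/def2-SVP in the gas phase came out 23.8 kcal/mol too low.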